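`C[C:1]1=[CH:5][CH:9](O)[NH:3][O:4]1`

Before any number is trusted, what has to happen to the atoms? C1-O4 breaks and C9-C5 breaks. Nothing new is joined. The starting molecule `C[C:1]1=[CH:5][CH:9](O)[NH:3][O:4]1` is a ring of five atoms as drawn, holding C1, C5, C9, N3 and O4, with a methyl group on C1 and a hydroxyl group on C9. Cutting those two ring bonds leaves two fragments: `[H]/[O+]=[CH:9]\[NH:3][O-:4]`, which keeps C9, N3 and O4 in a chain, and `C[C:1]#[CH:5]`, which keeps C1 and C5. In the drawn structures C1-C5 rises to a triple bond, and the bond from C9 to its hydroxyl oxygen rises to a double bond. At the saddle point the reacting atoms form a ring of five atoms.

What must be fixed before an energy means anything? The geometry has to belong to some level, and the count has to start somewhere. The convention is this: what follows is electronic energy at B3LYP-D3(BJ)/def2-SVP in the gas phase wherever nothing else is named, with each barrier counted from the minimum at the reactant end of the path. The saddle point and the minima on both sides of it were optimised there, and each other level is a single point on those structures.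

How high is the climb at the geometry's own level? The optimised structures yield a 66.4 kcal/mol barrier in electronic energy above the minimum at the reactant end of the path at B3LYP-D3(BJ)/def2-SVP in the gas phase.

What remains when the dispersion term is left out of the energy? The single points then show a 66.5 kcal/mol barrier in electronic energy above the minimum at the reactant end of the path at B3LYP/def2-SVP//B3LYP-D3(BJ)/def2-SVP in the gas phase.

And what does a level with another name and another basis set make of the same saddle point? There the answer is a 72.3 kcal/mol barrier in electronic energy above the minimum at the reactant end of the path at ωB97M-V/def2-TZVP//B3LYP-D3(BJ)/def2-SVP in the gas phase.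

Where does the path end, counted between its two minima? In the same order of levels, the calculation finds a reaction energy of 51.1 kcal/mol in electronic energy between the minima at the two ends of the path at B3LYP-D3(BJ)/def2-SVP in the gas phase. Next stands a reaction energy of 50.7 kcal/mol in electronic energy between the minima at the two ends of the path at B3LYP/def2-SVP//B3LYP-D3(BJ)/def2-SVP in the gas phase. The third value is a reaction energy of 55.6 kcal/mol in electronic energy between the minima at the two ends of the path at ωB97M-V/def2-TZVP//B3LYP-D3(BJ)/def2-SVP in the gas phase.

By how much does the barrier move against the geometry's own level? As for the dispersion term, at B3LYP-D3(BJ)/def2-SVP, in electronic energy, the D3(BJ) dispersion term moves the barrier, counted from the minimum at the reactant end of the path, by 0.2 kcal/mol, which counts as about the same. As for the third level, in electronic energy in the gas phase, the change from B3LYP-D3(BJ)/def2-SVP to ωB97M-V/def2-TZVP//B3LYP-D3(BJ)/def2-SVP raises the barrier, counted from the minimum at the reactant end of the path, by 5.9 kcal/mol.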